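Start with what the drawing shows. In the reactant `C[N:6]([C:8](=O)[C:9]#N)[C:7](N)=O` the nitrogen N6 carries three things: a methyl group, the carbonyl carbon C8 and the carbonyl carbon C7. C8 bears an oxygen and the cyano carbon C9. C7 bears an oxygen and an amino group. The products are `C[N:6]=[C:8]=O` and `N#[C:9][C:7](N)=O`. Comparing the two sides, C8-C9 breaks, N6-C7 breaks, and C7-C9 forms. N6-C8 rises to a double bond. The cyano group, which sat on C8, is found on C7 in the product, and the four reacting atoms N6, C7, C9 and C8 close a ring of four atoms at the saddle point.

What would one guess from the drawing alone? The forecaster reasoned that the methyl group makes N6 a willing pusher of electrons toward C8, and it reasoned that this eases the loss of C7 from N6. It thought that the amino group would steady positive character on C7 as the bond to N6 stretches. The forecaster judged the cyano carbon C9 a poor nucleophile, so it expected the new bond to C7 to be long at the saddle point. The old bond from N6 to C7 was expected to be stretched a good deal and to be the further changed of the two. The forecaster argued that the small ring and the bending of the linear cyano group should make the barrier high.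

The saddle point and the energies are the RGD1 data set's: electronic energies at B3LYP-D3/TZVP in the gas phase, each side as the set optimised it, each molecule on its own. The set assigned the saddle point to this reaction with a trained classifier and reports no path followed from it at a DFT level. Bond orders (Wiberg, IAO basis) and IAO charges are ours, at B3LYP-D3(BJ)/def2-SVP on the set's geometries.

The optimised saddle point has 1.94 Å for C7-C9 and 2.31 Å for C8-C9 and 1.67 Å for N6-C7 at the transition state. For the new bond, the forecast of 2.05 Å for C7-C9 was 0.11 Å too long, which counts as a hit. The forecast of 1.85 Å for N6-C7 was 0.18 Å too long. How far has each bond come? In shares of bond order, C7-C9 has made 46% of its change in bond order, and N6-C7 has made 43% of its change in bond order. Concerning these two bonds, the blind forecast that N6-C7 would be further along than C7-C9 at the transition state does not hold: C7-C9 and N6-C7 are about equally far along at the transition state. The third bond is the one that stands out: C8-C9 has made 85% of its change in bond order at the transition state, and the bond order of C8-C9 at the transition state, 0.15, is smaller than that of N6-C7, 0.58. The bond kept by the isocyanate shows up as N6-C8 with a bond order of 1.57 at the transition state. Over the whole ring, on average the three forming and breaking bonds stand at 58% of their change in bond order, and the saddle point is central.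

How high is the climb? The calculation gives a barrier of 71.6 kcal/mol above the reactant. On that height, the blind forecast of 42.0 kcal/mol for the barrier was 29.6 kcal/mol too low. Comparing the two sides yields a reaction energy that comes to 17.1 kcal/mol. For the way back there is a reverse barrier above the separate products that comes to 54.5 kcal/mol.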